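Which bonds have to be made and broken to get from the left side to the right side of `COC(=O)[C:7](/[CH:4]=[N:6]/C(C)(C)C)=[N+:1]=[N-:9]>>COC(=O)[c:7]1[cH:4][n:6](C(C)(C)C)[n:9][n:1]1`?

N6-N9 is the one new bond to make, and no bond has to break. The step drawn here, read from left to right, is a ring closure of an alpha-diazoimine to a 1,2,3-triazole. The left side is a single open-chain molecule. C7 bears a methyl ester group and belongs to the diazo unit, a chain of C7, N1 and N9 in which N1 carries a formal positive charge and the end atom N9 a formal negative charge. C7 is also bonded to C4, which carries one hydrogen and is double-bonded to N6, the nitrogen of the imine unit. N6 bears a tert-butyl group. The two units meet at C4-C7, a single bond as drawn on this side. The right side is again one molecule, the triazole, whose five-membered ring holds two carbon atoms and three nitrogen atoms. The ring closes where N6, the imine nitrogen, bonds to N9, the end atom of the diazo unit, and it runs C7, C4, N6, N9, N1. N6-C4 and C7-N1 each drop to a single bond, and C4-C7 rises to a double bond. No atom of the product carries a formal charge as drawn.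

Both reaction energies are differences between the reactant and the product, each at its lowest located minimum, product side less reactant side; in this class one molecule becomes another; the geometries, the harmonic frequencies and the energies all come from one level, B3LYP-D3(BJ)/def2-SVP in the gas phase; each species counts as an ideal gas at 1 atm, 298.15 K. This step's reaction energy is -19.4 kcal/mol in electronic energy and -15.9 kcal/mol in free energy: a correction of +3.5 kcal/mol. The correction splits into +1.4 kcal/mol from zero-point energy and thermal enthalpy and +2.1 kcal/mol from the entropy term. Class aside, over 14,077 computed steps in which one molecule becomes another, none larger than 26 non-hydrogen atoms, the corrections centre on a median of 0.0 kcal/mol, with four in five between -1.7 kcal/mol and +2.8 kcal/mol; for a step whose class is not counted, that gives: the electronic reaction energy as it stands, margin 2.8 kcal/mol. The 92 steps counted for this class have their median correction at +3.1 kcal/mol, and four in five of the corrections lie between +2.3 kcal/mol and +3.7 kcal/mol; the step told here stands inside that range. The finer rule puts the reaction energy in free energy of a further step of the class at its electronic reaction energy plus 3.1 kcal/mol, margin 0.8 kcal/mol (how far that range reaches from its median); both margins are on the correction between the two kinds of energy, neither on the level's own error. Here the rule by the count of molecules leaves -19.4 kcal/mol as it stands, and the calculation gives -15.9 kcal/mol: a gap of 3.5 kcal/mol, outside that rule's margin of 2.8 kcal/mol. The class's rule, worked likewise: -19.4 kcal/mol plus 3.1 kcal/mol gives -16.3 kcal/mol, 0.4 kcal/mol from the computed -15.9 kcal/mol, inside the class's margin of 0.8 kcal/mol; of the two the class's rule lands nearer.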